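Which groups sit on the reacting atoms? The step as drawn is `COC(=O)C[N+:2](=[CH2:5])[O-:7].c1coc([C:1]#[N:6])n1>>COC(=O)C[N:2]1[CH2:5][N:6]=[C:1](c2ncco2)[O:7]1`. The step drawn here, read from left to right, is a 1,3-dipolar cycloaddition of a nitrone to a nitrile.

What does the nitrone bring? In `[CH2:5]=[N+:2]([O-:7])CC(=O)OC`, the reacting atoms are C5, N2 and O7. C5 is a methylene end, double-bonded to N2. N2 carries the formal positive charge, and O7, bonded to N2 alone, carries the formal negative charge. The third substituent on N2 is a methylene carbon attached to a methyl ester group.

What does the nitrile bring? The molecule `[N:6]#[C:1]c1ncco1` contains a five-membered ring of three carbons, one oxygen and one nitrogen. A cyano group stands on the ring carbon between the ring oxygen and the ring nitrogen. Its carbon is C1, and its terminal nitrogen is N6, triple-bonded to C1.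

What stands on the product side? The two molecules have become the single molecule `COC(=O)C[N:2]1[CH2:5][N:6]=[C:1](c2ncco2)[O:7]1`, which has no formal charges. Its new five-membered ring runs N2, C5, N6, C1, O7 and back to N2. The ester-bearing chain stands on N2, and the ring from the nitrile stands on C1.

Which bonds are new, and which are gone? Two bonds form: C5-N6 is a new bond, and O7-C1 closes the ring. No bonded pair of atoms comes apart. C5-N2 drops to a single bond. N6-C1, a triple bond on the left, is a double bond on the right.

One set of geometries, optimised at B3LYP-D3(BJ)/def2-SVP, serves both levels; a reaction energy is the difference between the separate, relaxed molecules of the two sides; the energies are electronic, in the gas phase. From M06-2X/def2-TZVP to ωB97M-V/def2-TZVP this step's reaction energy goes from -32.0 kcal/mol to -33.3 kcal/mol, a shift of -1.3 kcal/mol. Within the class, over 67 counted steps, the shift has a median of -1.9 kcal/mol, eight of ten from -2.5 kcal/mol to -1.3 kcal/mol; among those counted, this step lies at the upper end of that span. For a further step of this class, take 1.9 kcal/mol off its reaction energy at M06-2X/def2-TZVP to estimate the one at ωB97M-V/def2-TZVP, with a margin of 0.6 kcal/mol, as far as that span reaches from the median; that margin is on the change of level alone. Applied to this step, the rule turns -32.0 kcal/mol into -33.9 kcal/mol (less 1.9 kcal/mol), against -33.3 kcal/mol at ωB97M-V/def2-TZVP, 0.6 kcal/mol away, inside the margin.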